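What has to change between the atoms in `Cc1cccc([C:7]#[N+:9][S-:2])c1.CO[CH:8]=[CH2:6]>>CO[C@@H:8]1[S:2][N:9]=[C:7](c2cccc(C)c2)[CH2:6]1`, and how high is the barrier to it?

Two new bonds have to be made, C7-C6 and S2-C8, and no bond has to break outright; C7-N9 goes from a triple bond to a double bond, and C6-C8 drops to a single bond.

As drawn, from left to right, this step is a 1,3-dipolar cycloaddition of a nitrile sulfide to an alkene.

Take the nitrile sulfide `Cc1cccc([C:7]#[N+:9][S-:2])c1` atom by atom. Its three reacting atoms form a chain that runs C7, N9, S2. C7 is joined to N9 by the triple bond, and it carries a benzene ring, which has a methyl group meta to C7. N9 is the middle atom, bears the formal positive charge and has no substituent of its own. S2 is the end of the chain, bonded to N9 alone, and bears the formal negative charge.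

Now the alkene `[CH2:6]=[CH:8]OC`. Its two carbons are C6 and C8, joined by the double bond. C6 is a methylene end with two hydrogens and no other group. C8 bears one hydrogen and a methoxy group, attached through its oxygen.

The two ends of the chain meet the two alkene carbons in one particular pairing: C7 takes the methylene end C6, and S2 takes C8, the carbon with the methoxy group. N9 gains no new bond.

What is new in `CO[C@H:8]1[CH2:6][C:7](c2cccc(C)c2)=[N:9][S:2]1` is a five-membered ring closed through C7-C6 and S2-C8, and the formal charges are gone. C8 now bears sulfur, the methoxy group and one hydrogen, and it is a stereocentre, drawn as one of its two mirror forms.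

Barriers from the separated molecules, in electronic energy, in the gas phase, on geometries optimised at B3LYP-D3(BJ)/def2-SVP.

10.8 kcal/mol at M06-2X/def2-TZVP, 9.4 kcal/mol at ωB97M-V/def2-TZVP: this step's barrier moves by -1.4 kcal/mol between the two.

In its class, 462 steps computed alike, the same change comes to -1.4 kcal/mol in the median and to between -2.1 kcal/mol and -0.9 kcal/mol in eight of ten: this step lies inside that span.

For a next step of this class computed alike: add the class's median to the barrier at M06-2X/def2-TZVP and allow for 0.7 kcal/mol: in eight of ten or more of these steps the sum lay that near the barrier at ωB97M-V/def2-TZVP.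

For this step too the sum came within the allowance: 9.4 kcal/mol, 0.0 kcal/mol from its barrier at ωB97M-V/def2-TZVP; without the median added the miss is 1.4 kcal/mol; this step is itself among the 462 steps counted.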